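`c1coc([CH2:8][C:9][Cl:6])c1`

The bond to make is H8-C9 and the bond to break is H8-C8, in the reaction `c1coc([CH2:8][C:9][Cl:6])c1>>c1coc(/[CH:8]=[CH:9]\[Cl:6])c1`. As drawn, from left to right, this step is a 1,2-shift of hydrogen in a singlet carbene.

Start with the left side. The molecule is a furan with a two-carbon side chain on the ring carbon next to the oxygen. C8 is the methylene carbon of that chain: it carries H8, a second hydrogen, the furan ring and C9. C9 is the carbene carbon, drawn with two bonds: one to C8 and one to Cl6. It carries no hydrogen. No formal charge appears anywhere in the drawing.

The five-membered ring has one oxygen and four carbons. None of its atoms is labelled, and it is drawn the same on both sides of the arrow. The chlorine also stays on C9, and Cl6-C9 is drawn as a single bond on both sides.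

The atom that changes its partner is H8, which starts on C8 and ends on the neighbouring carbon, C9. The second hydrogen on C8 stays where it is. C8-C9 rises to a double bond. In the product, C9 bears the former H8 and Cl6, C8 bears its remaining hydrogen and the furan ring, and the drawing places Cl6 and the ring cis across the new double bond.

Geometries from B3LYP-D3(BJ)/def2-SVP; on them electronic energies in the gas phase, barriers from the reactant at its lowest located minimum. Between B3LYP/def2-SVP and B3LYP-D3(BJ)/def2-SVP this step's barrier moves by +0.2 kcal/mol: from 6.2 kcal/mol to 6.4 kcal/mol. Among the 117 steps of its class computed alike the median move is +0.3 kcal/mol; between 0.0 kcal/mol and +1.3 kcal/mol lie eight of ten: this step lies inside that span. The class's median move, +0.3 kcal/mol, is small: what counts on a next step of this class computed alike is the allowance: the barrier at B3LYP/def2-SVP with the median added came within 1.0 kcal/mol of the barrier at B3LYP-D3(BJ)/def2-SVP in eight of ten or more of these steps. This step's own sum, 6.5 kcal/mol, misses its barrier at B3LYP-D3(BJ)/def2-SVP by 0.1 kcal/mol: within the allowance; with nothing added the two barriers lie 0.2 kcal/mol apart; this step is itself among the 117 steps counted.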